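`C[C:2]1(O)[O:4][C:1](=O)[O:9]1`

Student: If a paper quotes a barrier for this ring falling apart, how much does that number depend on the level named beside it?

Tutor: Begin with the bonds. C2-O9 breaks and C1-O4 breaks; nothing new is formed between the labelled atoms. The starting molecule is `C[C:2]1(O)[O:4][C:1](=O)[O:9]1`. In it C2 carries a methyl group and a hydroxyl group and is tied through O4 and through O9 to the carbonyl carbon C1. When the two ring bonds are cut, O4 stays with C2 and O9 stays with C1. In the drawn products C2-O4 rises to a double bond and C1-O9 rises to a double bond, so the fragments are `C[C:2](=[O:4])O` and `O=[C:1]=[O:9]`. At the saddle point the reacting atoms C2, O4, C1 and O9 form a ring of four atoms.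

Now the convention, which we need ahead of any energy: what follows is electronic energy at B3LYP-D3(BJ)/def2-SVP in the gas phase wherever nothing else is named, with each barrier counted from the minimum at the reactant end of the path. The saddle point and the minima on both sides of it were optimised at that level, and every other level is a single point on those same structures.

That leaves three questions. What does the barrier do when the dispersion-corrected level is exchanged for the plain one with the same basis set? What does it do at each of the two levels with the triple-zeta basis set? And how high is the barrier in each case?

Take the shifts in that order. For the plain variant, going from B3LYP-D3(BJ)/def2-SVP to B3LYP/def2-SVP//B3LYP-D3(BJ)/def2-SVP, in electronic energy in the gas phase, moves the barrier, counted from the minimum at the reactant end of the path, by 0.4 kcal/mol, which counts as about the same. Next in line, going from B3LYP-D3(BJ)/def2-SVP to M06-2X/def2-TZVP//B3LYP-D3(BJ)/def2-SVP, in electronic energy in the gas phase, raises the barrier, counted from the minimum at the reactant end of the path, by 4.7 kcal/mol. For the remaining level, going from B3LYP-D3(BJ)/def2-SVP to ωB97M-V/def2-TZVP//B3LYP-D3(BJ)/def2-SVP, in electronic energy in the gas phase, raises the barrier, counted from the minimum at the reactant end of the path, by 3.0 kcal/mol.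

With the shifts in hand, here are the barriers themselves: keeping the structures of the saddle point and of the minima on both sides as B3LYP-D3(BJ)/def2-SVP gave them, the barrier in electronic energy above the minimum at the reactant end of the path in the gas phase is 17.0 kcal/mol at B3LYP-D3(BJ)/def2-SVP, 17.4 kcal/mol at B3LYP/def2-SVP, 21.7 kcal/mol at M06-2X/def2-TZVP and 20.0 kcal/mol at ωB97M-V/def2-TZVP.

You asked about the barrier, but the energy of the whole step has its own answer at each level. At the geometry's own level the calculation gives a reaction energy of -26.3 kcal/mol in electronic energy between the minima at the two ends of the path at B3LYP-D3(BJ)/def2-SVP in the gas phase. The plain variant gives a reaction energy of -26.9 kcal/mol in electronic energy between the minima at the two ends of the path at B3LYP/def2-SVP//B3LYP-D3(BJ)/def2-SVP in the gas phase. Then comes a reaction energy of -23.1 kcal/mol in electronic energy between the minima at the two ends of the path at M06-2X/def2-TZVP//B3LYP-D3(BJ)/def2-SVP in the gas phase. The list closes with a reaction energy of -23.7 kcal/mol in electronic energy between the minima at the two ends of the path at ωB97M-V/def2-TZVP//B3LYP-D3(BJ)/def2-SVP in the gas phase.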